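A forecaster working blind would see the drawn structures, the list of bonds that change, the level and the medium, and would see no number of the calculation. The barrier, the lengths at the transition state and the position of that transition state along the path would all lie beyond that view. The step as drawn is `CCC[N:5]([C:3](C)=[O:1])[Si:9](C)(C)C>>CCC/[N:5]=[C:3](\C)[O:1][Si:9](C)(C)C`. The step drawn here, read from left to right, is a 1,3-shift of a silyl group from nitrogen to oxygen.

On the left, N5 carries three groups: the propyl chain, the trimethylsilyl group through Si9, and the carbonyl carbon C3. C3 in turn bears a methyl group and a double bond to O1. On the right, Si9 sits on O1, and N5 keeps the propyl chain while it is doubly bonded to C3. Two bonds to silicon are involved: Si9-O1 forms and Si9-N5 breaks. In the same step C3-O1 drops to a single bond and N5-C3 rises to a double bond. Nothing leaves the molecule and nothing joins it, so reactant and product are isomers of one another.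

From these structures the forecaster pictured a tight cyclic transition state with silicon bridging nitrogen and oxygen. It reasoned that silicon should tolerate such bridging well. The forecaster reasoned that the amide nitrogen lone pair should already be delocalized toward oxygen, and that the oxygen should be nucleophilic enough to attack silicon as the nitrogen-silicon bond stretched. A strong silicon-oxygen bond was thought to compensate for the lost silicon-nitrogen bond. The forecaster concluded that the two ends of the path should lie close in energy, and that the transition state should be central. For the barrier, the forecaster argued that the tight cyclic geometry should raise the cost, and that the bridging silicon should stabilize the transition state. The forecaster expected the nitrogen-silicon bond to be stretched noticeably at the transition state, and it expected the forming silicon-oxygen bond to be still long. The forecaster pictured a symmetric arrangement, with both bonds stretched beyond their equilibrium values.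

The calculation locates a saddle point on this path, with a single imaginary frequency of 165i cm-1. The path runs in two stages through a single transition state, with no minimum between them.

How high does that point stand? Unless something else is named, an energy here is an electronic energy at ωB97M-V/def2-TZVP on geometries from B3LYP-D3(BJ)/def2-SVP in the gas phase, and a barrier is counted from the minimum at the reactant end of the path. For this step the calculation arrives at a 15.8 kcal/mol barrier in electronic energy above the minimum at the reactant end of the path at ωB97M-V/def2-TZVP//B3LYP-D3(BJ)/def2-SVP in the gas phase. Against this number, the blind forecast of 24.0 kcal/mol for the barrier in electronic energy above the minimum at the reactant end of the path at ωB97M-V/def2-TZVP//B3LYP-D3(BJ)/def2-SVP in the gas phase was 8.2 kcal/mol too high. The step as a whole comes with a 3.2 kcal/mol reaction energy in electronic energy between the minima at the two ends of the path at ωB97M-V/def2-TZVP//B3LYP-D3(BJ)/def2-SVP in the gas phase.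

Now the bond that breaks. The computed path has Si9-N5 at 1.81 Å at the reactant end of the path, and the optimised saddle structure has Si9-N5 at 2.05 Å at the transition state. The forecast of 2.15 Å for Si9-N5 was 0.10 Å too long, which counts as a hit. On the oxygen side, the computed structures have Si9-O1 at 1.72 Å at the product end of the path and Si9-O1 at 1.98 Å at the transition state. Regarding this bond, the forecast of 2.05 Å for Si9-O1 was 0.07 Å too long, which counts as a hit.

What do the electrons do over the same stretch of path? The bond orders are of Wiberg's kind, in the IAO basis and the charges are IAO charges, at B3LYP-D3(BJ)/def2-SVP. The migrating atom carries a charge of 1.19 e on Si9 at the reactant end of the path, and then a charge of 1.21 e on Si9 at the transition state. The nitrogen carries a charge of -0.44 e on N5 at the reactant end of the path, and then a charge of -0.36 e on N5 at the transition state. The oxygen carries a charge of -0.50 e on O1 at the reactant end of the path, and then a charge of -0.54 e on O1 at the transition state. The bonds to silicon appear as Si9-O1 with a bond order of 0.42 and Si9-N5 with a bond order of 0.45. Around C3, the same structure has N5-C3 with a bond order of 1.53 and C3-O1 with a bond order of 1.30.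

How is the motion over the saddle point shared out? Of the stretching of the two forming and breaking bonds in the imaginary mode, Si9-O1 makes up 57%.

How far have the bonds come at the saddle point? Si9-O1 has made 57% of its change in bond order at the transition state, and Si9-N5 has made 43% of its change in bond order. The two forming and breaking bonds have made 50% of their change in bond order on average. The blind forecast that the transition state would be central holds: the saddle point is central.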